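Groups at the reacting atoms, straight from the drawing, `O=[C:6]1[C@H]2[N:3]([CH2:8]1)[CH2:1]2>>O=[CH:6][C@H]1[N+:3]([CH2-:8])=[CH:1]1`: C6 is a ketone carbon, bonded to C8 and to an unlabelled methine carbon; C8 is a methylene group on N3; C1, also on N3, is a methylene group that carries H1 and is bonded to the methine carbon.

In this step, as in every member of its class, a carbon-hydrogen bond forms, a carbon-carbon bond breaks, a carbon-hydrogen bond breaks and a carbon-nitrogen single bond becomes a double bond; the members are steps that start from one molecule, all from two public data sets and recomputed here. The sorting looks at the changing bonds and at which of them share an atom, at nothing beyond in the molecule; the members hold up to 10 non-hydrogen atoms.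

The reactant is one bicycle: a three-membered ring and a four-membered ring share one carbon-nitrogen bond. It holds six non-hydrogen atoms, five of them in the rings, and carries no formal charge. The shared bond joins N3 to the methine carbon, and N3 bears no hydrogen. C1 and C6 have no bond to each other: the methine carbon stands between them. C1-H1 breaks and C6-H1 forms, with the same hydrogen on both sides of the arrow. C6-C8 breaks as well, and the ring that held it is gone. C6-H1 and C6-C8 share C6, while C6-H1 and C1-H1 share H1. The product has one ring. C6 is now an aldehyde carbon bearing the former H1, C1 bears one hydrogen and is drawn doubly bonded to N3, N3 carries a formal plus charge, and C8, with N3 as its one non-hydrogen neighbour, is a methylene end with a formal minus charge.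

B3LYP-D3(BJ)/def2-SVP, gas phase, for energies, geometries and harmonic frequencies alike; in this class one molecule passes through the saddle point, and both barriers count from the minimum at the reactant end of the path. Zero-point energy is what a molecule's vibrations keep at absolute zero; a barrier takes in its change from starting point to saddle point. The electronic barrier of this step, 81.3 kcal/mol, becomes 77.2 kcal/mol with zero-point energy: the correction amounts to -4.1 kcal/mol. Over 69 counted steps of the class: a median correction of -5.8 kcal/mol, -6.5 kcal/mol to -4.4 kcal/mol for four in five; this step's correction lies over that range. Taking 5.8 kcal/mol off the electronic barrier of each of these steps gave the one with zero-point energy to within 1.4 kcal/mol in at least four cases in five: the margin to keep. Here: 75.5 kcal/mol with the median correction, 77.2 kcal/mol by the calculation: 1.7 kcal/mol apart, outside the margin.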